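The task is to follow the step `C[C@H:9]1[CH:1]=[CH:7][CH2:5][O:8][S@@:3]1=O>>C/[CH:9]=[CH:1]\[CH:7]=[CH2:5].O=[S:3]=[O:8]` along its path, from the reactant end to the product end, and to state where the transition state lies and how high the barrier is.

The reactant `C[C@H:9]1[CH:1]=[CH:7][CH2:5][O:8][S@@:3]1=O` is a six-membered ring made up of C9, C1, C7, C5, O8 and S3. C9 carries the methyl group and one hydrogen and stands between S3 and C1. C5 is a methylene group between C7 and O8. C1 and C7 share the one carbon-carbon double bond of the ring. S3 carries a second oxygen outside the ring, beside its ring bond to O8.

On the product side stand the diene `C/[CH:9]=[CH:1]\[CH:7]=[CH2:5]` and sulfur dioxide `O=[S:3]=[O:8]`. The methyl group stays on C9, which ends the four-carbon chain of the diene at one side, and C5 ends it at the other. O8 stays bonded to S3 and leaves with it. Comparing the two sides, two bonds break: C9-S3 and C5-O8. C9-C1 rises to a double bond, C7-C5 rises to a double bond, C1-C7 drops to a single bond, and O8-S3 rises to a double bond.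

As drawn, from left to right, this step is a retro-hetero-Diels-Alder loss of sulfur dioxide from a sultine to a diene. The transition state is endo, and its reacting atoms form a ring of six atoms.

For the energies, energies are given in electronic energy at B3LYP-D3(BJ)/def2-SVP in the gas phase, unless something else is named, and a barrier is counted from the minimum at the reactant end of the path. For the bonds, charges are IAO charges and bond orders are Wiberg bond orders in the IAO basis.

The bonds to watch along the path are C9-S3 and C5-O8, the two that the drawing has breaking. At 1% of the stretch of the path in which the bonds change the electronic energy at B3LYP-D3(BJ)/def2-SVP in the gas phase is 6.0 kcal/mol above the minimum at the reactant end of the path, with C9-S3 at 1.93 Å (bond order 0.76), C5-O8 at 1.45 Å (0.92).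

Where does the transition state lie? The transition state lies at 49% of the stretch of the path in which the bonds change.

How far have the bond changes come there? Judged by how far the bond changes have come at the transition state, 56% on average (under 40% early, over 60% late), the transition state is central; the per cent of the stretch says where it lies on the way, which is another measure.

Next come C9 and C5, the two carbons joined to the atoms of the departing sulfur dioxide. At 50% of the stretch of the path in which the bonds change the electronic energy at B3LYP-D3(BJ)/def2-SVP in the gas phase is 25.0 kcal/mol above the minimum at the reactant end of the path, with C9-S3 at 2.33 Å (bond order 0.37), C5-O8 at 1.96 Å (0.41). The point at 50% of that stretch is not the path's end: its energy stands 16.7 kcal/mol above the minimum at the product end of the path. The step as a whole has a reaction energy of 8.3 kcal/mol in electronic energy between the minima at the two ends of the path at B3LYP-D3(BJ)/def2-SVP in the gas phase.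

How high is the barrier that the step has to cross? The climb comes out as a 25.0 kcal/mol barrier in electronic energy above the minimum at the reactant end of the path at B3LYP-D3(BJ)/def2-SVP in the gas phase. Beside it stands a 30.3 kcal/mol barrier in electronic energy above the minimum at the reactant end of the path at ωB97M-V/def2-TZVP//B3LYP-D3(BJ)/def2-SVP in the gas phase. Along the path the bonds change in one stage.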